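Student: Where does the hydrogen go when `C=C/C=C\CC#N` rearranges to `C/C=C\C=C/C#N`, and how high is the hill on the way?

Let us start with what the drawing shows; the labelled reaction is `N#C[CH2:1]/[CH:8]=[CH:7]\[CH:3]=[CH2:9]>>N#C/[CH:1]=[CH:8]\[CH:7]=[CH:3]/[CH3:9]`. C1 carries the cyano group and the hydrogen H1. C1 is joined to C8, and from there the chain runs through C7 and C3 to the terminal methylene carbon C9. As drawn, the chain has double bonds at C8-C7 and at C3-C9, and the substituents on the inner double bond are cis to each other. In the product the former H1 sits on C9, which has become a methyl group. So H1-C1 breaks and H1-C9 forms. The carbon chain is redrawn as well. C1-C8 rises to a double bond and C8-C7 drops to a single bond. Likewise C7-C3 rises to a double bond and C3-C9 drops to a single bond. The new diene now stands next to the cyano group.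

What would one expect from the structures alone? A forecaster who saw no number reasoned that the cis arrangement lets H1 bridge C1 and C9 in a cyclic array. It reasoned that no intermediate could exist on such a route, so the passage should be a single one. The forecaster argued that the breaking and the making of the bonds to hydrogen are coupled through the same delocalised array, so the two should advance side by side. It pictured the hydrogen roughly midway between its two carbons at the saddle point. For the height, the forecaster thought that the cyano group would weaken the bond being broken, and that the added conjugation in the product would pull the barrier below that of an unsubstituted pentadiene.

Now to the calculation, and two conventions come ahead of it. For the energies, the level is B3LYP-D3(BJ)/def2-SVP in the gas phase and the energies are given in electronic energy, unless something else is named; a barrier is counted from the minimum at the reactant end of the path. For the bonds, bond orders are Wiberg bond orders in the IAO basis.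

Follow the path from the reactant end and watch H1 between its two carbons. At the top of the hill, 47% into the stretch of the path in which the bonds change, the electronic energy at B3LYP-D3(BJ)/def2-SVP in the gas phase stands at 30.6 kcal/mol above the minimum at the reactant end of the path; H1-C9 is 1.43 Å long (bond order 0.46), H1-C1 is 1.46 Å long (0.43). That summit makes a 30.6 kcal/mol barrier in electronic energy above the minimum at the reactant end of the path at B3LYP-D3(BJ)/def2-SVP in the gas phase, and a single-point energy on the same geometry yields a 35.6 kcal/mol barrier in electronic energy above the minimum at the reactant end of the path at ωB97M-V/def2-TZVP//B3LYP-D3(BJ)/def2-SVP in the gas phase. On the height, then: the blind forecast of 30.0 kcal/mol for the barrier in electronic energy above the minimum at the reactant end of the path at B3LYP-D3(BJ)/def2-SVP in the gas phase lies 0.6 kcal/mol under the calculated value and counts as a hit.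

Where does that summit lie among the bond changes? The blind forecast that the transition state would be central holds: judged by how far the bond changes have come, the transition state is central. As to the sequence of the two bonds to hydrogen, the forecast that the two bonds would change together along the path holds: along the path H1-C1 and H1-C9 change together.

Beyond the summit, keep your eye on the same two distances and on what remains of the old bond at C1. Close to the end of the bond changes, 99% into the stretch of the path in which the bonds change, the electronic energy at B3LYP-D3(BJ)/def2-SVP in the gas phase stands at 10.5 kcal/mol above the minimum at the reactant end of the path; H1-C9 is 1.11 Å long (bond order 0.90), H1-C1 is 2.10 Å long (0.04).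

One question is left, the shape of the whole route. The blind forecast that the path would run in one stage holds: the path has a single stage.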